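`[H]/N=[CH:6]\[CH:5](C)[C:2](=O)[O:3]C`

A methyl group and a hydrogen sit on C5, the carbon that stands next to both an ester group and an imine group in the reaction `[H]/N=[CH:6]\[CH:5](C)[C:2](=O)[O:3]C>>C[CH:5]=[C:2]=O.[H]/N=[CH:6]\[O:3]C`. The steps classed with this one are steps that start from one molecule, taken from two public data sets and computed anew; they share one pattern of bonds with it: a carbon-oxygen bond forms, a carbon-carbon bond breaks, a carbon-oxygen bond breaks and a carbon-carbon single bond becomes a double bond. The sorting looks at the changing bonds and at which of them share an atom, at nothing beyond in the molecule; the members hold up to 10 non-hydrogen atoms. In the reactant, C2 is the carbonyl carbon of the ester, bearing the carbonyl oxygen and the methoxy oxygen O3, and O3 carries the methyl group of the ester. C6 bears one hydrogen and a double bond to a nitrogen, which carries one hydrogen of its own. C2 and C6 are linked through C5 alone. The new bond is C6-O3, between the imine carbon and the methoxy oxygen. C5-C6 breaks, C2-O3 breaks, and C5-C2 rises to a double bond, so the one molecule of the reactant gives two molecules. At the saddle point, C5, C6, O3 and C2 form a ring of four atoms. The ketene `C[CH:5]=[C:2]=O` is new in having C2 doubly bonded to both C5 and its oxygen, while C5 bears the methyl group and a hydrogen. In the second product, `[H]/N=[CH:6]\[O:3]C`, C6 bears the methoxy group in place of C5. Both barriers count from the minimum at the reactant end of the path, at B3LYP-D3(BJ)/def2-SVP, with geometries and harmonic frequencies of that level, as an ideal gas at 298.15 K and 1 atm; in this class one molecule passes through the saddle point. To the electronic barrier are added the changes in zero-point energy and thermal enthalpy and the entropy term, which is minus the temperature times the change in entropy. In free energy the barrier of this step reads 74.1 kcal/mol, in electronic energy 76.4 kcal/mol: they differ by the correction, -2.3 kcal/mol. The class is counted over 325 steps: their median correction is -2.8 kcal/mol, and four in five of them fall between -4.6 kcal/mol and -1.5 kcal/mol; the step told here lies inside that range. Taking 2.8 kcal/mol off the electronic barrier of each of these steps gave the one in free energy to within 1.8 kcal/mol in at least four cases in five: the margin to keep. Checked on this step itself: 73.6 kcal/mol from the rule, 74.1 kcal/mol from the calculation, a distance of 0.5 kcal/mol, inside the margin.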